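A: The drawing is `COC(=O)[C@:6]12C[C@@H]([Se]C)[C@H:3]([CH:5]=[CH:7]1)[O:8][C:9]2=O>>COC(=O)[C:6]1=[CH:7][CH:5]=[CH:3][C@H]([Se]C)C1.O=[C:9]=[O:8]`. The forecaster thought that C3-O8 and C6-C9 would part out of step.

B: What is the step, as drawn?

A: As drawn, from left to right, this step is a retro-Diels-Alder loss of carbon dioxide from the bicyclic adduct of a 2-pyrone and an alkene.

B: Walk me through the atoms.

A: C6 is a bridgehead and carries the ester group. C3 is the other bridgehead and is bonded to O8 and C5. C9 is the lactone carbonyl carbon, bonded to O8 and C6. The methylselenyl group stands on the ring carbon next to C3, and a methylene links that carbon to C6.

B: What changes between the two sides?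

A: C6-C9 breaks and C3-O8 breaks. C6-C7 rises to a double bond and C5-C3 rises to a double bond, while C7-C5 drops to a single bond. O8-C9 rises to a double bond in the carbon dioxide that leaves. What remains is a six-membered ring with the ester group on C6.

B: Out of step in which direction, and on what grounds?

A: The forecaster reasoned that loosening C3-O8 would leave a carboxylate-like oxygen on O8 and an allyl-like cation on C3. The forecaster judged that the neighbouring double bond would support that cation. The forecaster assumed that carbon-oxygen bonds of this kind would be the weaker partner in such a bridge.

B: And the carbon-carbon bond?

A: The forecaster reasoned that C6-C9 would lag as a bond on a quaternary bridgehead carrying an ester. It expected the ester to take up the developing charge only at the end. From this one would expect C3-O8 to be stretched more than C6-C9 at the transition state.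

B: Did it say how the transition state should look?

A: The forecaster argued that much bond breaking would have to come before the stabilising diene could form. It also thought that neither bond would be gone at that point. The forecaster concluded that the transition state should be central.

B: And the height of the barrier?

A: The forecaster reasoned that the ester and the selenium-bearing group would lower the cost somewhat.

B: Now the calculation. Where does the carbon-carbon bond go?

A: The calculation starts from a C6-C9 distance of 1.55 Å at the reactant end of the path and arrives at a C6-C9 distance of 1.83 Å at the transition state. The forecast of 2.05 Å for C6-C9 is 0.22 Å longer than the calculated value.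

B: And the carbon-oxygen bond?

A: Here the path opens from a C3-O8 distance of 1.45 Å at the reactant end of the path and reaches a C3-O8 distance of 2.13 Å at the transition state. The forecast of 2.15 Å for C3-O8 is 0.02 Å longer than the calculated value and counts as a hit.

B: How does the rest of the skeleton look at that geometry?

A: Charges are IAO charges and bond orders are Wiberg bond orders in the IAO basis, at B3LYP-D3(BJ)/def2-SVP. The optimised structure has C6-C7 with a bond order of 1.22 at the transition state, C5-C3 with a bond order of 1.38 and C7-C5 with a bond order of 1.49. The departing fragment carries O8-C9 with a bond order of 1.50.

B: And the two bonds that break?

A: The same structure shows C6-C9 with a bond order of 0.55 and C3-O8 with a bond order of 0.29. C6-C9 has made 39% of its change in bond order, and C3-O8 has made 68% of its change in bond order.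

B: Where does that place the saddle point on the path?

A: On average the two breaking bonds stand at 54% of their change in bond order. The blind forecast that the transition state would be central holds: the transition state is central. As for the course of the step, the path has a single stage.

B: Now the energies.

A: Energies are given in free energy (harmonic, 1 M) at ωB97M-V/def2-TZVP//B3LYP-D3(BJ)/def2-SVP in the gas phase, unless something else is named, and a barrier is counted from the reactant at its lowest located minimum. The step comes with a reaction energy in free energy (harmonic, 1 M) between the separate, relaxed molecules of the two sides at ωB97M-V/def2-TZVP//B3LYP-D3(BJ)/def2-SVP in the gas phase that comes to -21.8 kcal/mol.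

B: How high is the climb?

A: The calculation gives a barrier of 33.8 kcal/mol in free energy (harmonic, 1 M) above the reactant at its lowest located minimum at ωB97M-V/def2-TZVP//B3LYP-D3(BJ)/def2-SVP in the gas phase. The blind forecast of 30.0 kcal/mol for the barrier in free energy (harmonic, 1 M) above the reactant at its lowest located minimum at ωB97M-V/def2-TZVP//B3LYP-D3(BJ)/def2-SVP in the gas phase lies 3.8 kcal/mol under the calculated value.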